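Student: In `CCOC(=O)[C:2]1=[C:7](C(=O)OC)[CH2:3][O:4][C:6](=O)[CH2:1]1>>CCOC(=O)[C:2]([C:7](C(=O)OC)=[CH2:3])=[CH2:1].O=[C:6]=[O:4]`, which bonds have to change, and how high is the barrier for this step?

Tutor: Two bonds have to break, C1-C6 and C3-O4, and no bond forms between atoms that were apart. The four other bonds that change link atoms that are already neighbours in the reactant.

Let us walk around the left side of the arrow slowly. The reactant as drawn is a six-membered ring of five carbon atoms and one oxygen atom. C1 and C3 are its two methylene carbons. C2 carries the ethyl ester group, C7 carries the methyl ester group, and C2 and C7 share the double bond of the ring. C6 is the carbonyl carbon of the ring, bonded to C1, to the ring oxygen O4 and to a carbonyl oxygen of its own.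

Now cut the two bonds with a pencil. The ring splits into two fragments. One fragment holds C6, O4 and the carbonyl oxygen. C6 has two oxygen neighbours and nothing else, O4-C6 rises to a double bond, and that fragment is carbon dioxide, `O=C=O`.

The other fragment is the open chain C1, C2, C7, C3. C1 has parted from C6, and C1-C2 rises to a double bond. C3 has parted from O4, and C7-C3 rises to a double bond. C2-C7, the double bond of the reactant, drops to a single bond. So the second product is the diene `[CH2:3]=[C:7]([C:2](=[CH2:1])C(=O)OCC)C(=O)OC`, with methylene ends at C1 and C3 and one ester group on each of the inner carbons C2 and C7. Both ester groups stand unchanged on either side of the arrow.

That settles what happens to the atoms. The height of the barrier is a question for the calculation.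

Energies are electronic, at B3LYP-D3(BJ)/def2-SVP; the barrier is counted from the minimum at the reactant end of the path; each number in a solvent rests on single points at the gas-phase geometries and is set against the gas phase; 0.5 kcal/mol or less counts as about the same.

For this loss of carbon dioxide from the ring, the calculation finds a barrier of 40.6 kcal/mol in the gas phase.

Acetonitrile lowers the barrier by 0.6 kcal/mol in the conductor-like model and lowers it by 0.2 kcal/mol in SMD: the second counts as about the same as in the gas phase.

Toluene lowers the barrier by 0.2 kcal/mol in the conductor-like model and raises it by 0.2 kcal/mol in SMD: both count as about the same as in the gas phase.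

Between the two solvents in the conductor-like model the barrier differs by 0.4 kcal/mol, which counts as about the same.

By charge is meant the IAO charge.

The labelled atoms are the ring atoms C1, C2, C7, C3, O4 and C6 as drawn, and the bonds that change at them are C1-C6 and C3-O4, which break, C1-C2, C7-C3 and O4-C6, which rise to double bonds, and C2-C7, which drops to a single bond.

At the transition state the labelled atoms bear 0.24 e more charge, signs aside, than at the reactant end of the path.

In every 100 steps computed alike whose labelled atoms bear over 0.10 e more charge, signs aside, at the transition state, acetonitrile in the conductor-like model lowers the barrier in 64, raises it in 16 and leaves it about the same in 20: this step belongs to the 64 with the lower barrier; in SMD acetonitrile leaves this step's barrier about the same.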